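In `C/[N:2]=[C:6](C)/[CH:1]=[C:9](/C)[O:7][C:5](C)=O>>C[N:2](/[C:6](C)=[CH:1]\[C:9](C)=[O:7])[C:5](C)=O`, which bonds are made and broken, which bonds change their order, and what does each reacting atom bear on either side?

The bond to be made is N2-C5, and the bond to be broken is O7-C5. The step drawn here, read from left to right, is a 1,5-shift of an acyl group from oxygen to nitrogen.

The reactant is an open-chain molecule, both an imine and an enol ester, and its reacting chain runs through N2, C6, C1, C9 and O7. N2 is the imine nitrogen: it bears one methyl group and has a double bond to C6. C6 bears a methyl group and is joined to C1 by a single bond. C1 bears the one hydrogen on the chain and has a double bond to C9. C9 bears a methyl group and is joined to O7 by a single bond. O7 is the ester oxygen, and it links C9 to C5. C5 is the carbonyl carbon of the acetyl group, and it bears a methyl group and a doubly bonded oxygen, both of which it keeps through the step.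

Four other bonds of the chain change in the same step. N2-C6 drops to a single bond, C6-C1 rises to a double bond, C1-C9 drops to a single bond, and C9-O7 rises to a double bond.

The product is new in three places: N2 is now an amide nitrogen with three single bonds, to its methyl group, to C5 and to C6; a carbon-carbon double bond joins C6 and C1; and O7 is now a ketone oxygen, bound to C9 alone. Neither side of the reaction carries a formal charge.

Counted from the reactant at its lowest located minimum; in this class one molecule passes through the saddle point; all at B3LYP-D3(BJ)/def2-SVP, geometries and harmonic frequencies too, as an ideal gas at 298.15 K and 1 atm. A Gibbs free energy of activation adds to the electronic barrier the changes in zero-point energy, thermal enthalpy and, times minus the temperature, entropy. A correction of +1.7 kcal/mol leads from 5.9 kcal/mol in electronic energy to 7.6 kcal/mol in free energy. By itself the entropy term is +2.4 kcal/mol: on one molecule's way to the saddle point, translation and nearly all rotation stay as they were. 96 reactions of the class are counted: their median correction is +2.0 kcal/mol, and four of five run from +1.2 kcal/mol to +2.5 kcal/mol; here it lies inside that range. A margin of 0.8 kcal/mol around the electronic barrier plus 2.0 kcal/mol took in at least four in five of these reactions: keep it for a further reaction. This reaction's own sum, 7.9 kcal/mol, misses the computed 7.6 kcal/mol by 0.3 kcal/mol: inside the margin.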